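The bonds at stake in `O=[S@:9](c1ccccc1F)[O:6][CH2:5][C:8](Cl)=[CH2:3]>>O=[S:9](c1ccccc1F)([CH2:3][C:8](Cl)=[CH2:5])=[O:6]` are C3-S9, which forms, and C5-O6, which breaks. In the reactant S9 carries O6, a second oxygen by a double bond, and the fluorinated benzene ring. O6 is bonded to the methylene C5, C5 is bonded to C8, which bears the chlorine, and C8 is joined to the terminal methylene C3 by a double bond. The new bond to sulfur therefore goes to the carbon at the other end of the allyl unit from O6. The product drawing gives the remaining changes: C3-C8 drops to a single bond, C8-C5 rises to a double bond, and O6-S9 rises to a double bond. The chlorine stays on C8, and the fluorinated ring stays on S9. The step drawn here, read from left to right, is a [2,3] rearrangement of an allyl sulfinate to an allyl sulfone.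

At the saddle point the reacting atoms form a ring of five atoms: C3, C8, C5, O6 and S9. That saddle point and the minima on both sides were optimised at B3LYP-D3(BJ)/def2-SVP in the gas phase. Every other level discussed here is a single point: the structures stay those of the optimisation, and only the energy is evaluated anew. Two questions are open. How high is the barrier at the geometry's own level, and what reaction energy belongs to it? What does each other level give for this one saddle point and its two minima, and how large is each shift?

For the energies that follow, unless something else is named, barriers are counted from the reactant at its lowest located minimum and given in electronic energy, in the gas phase, at B3LYP-D3(BJ)/def2-SVP. The calculation assigns the step a barrier of 40.2 kcal/mol at B3LYP-D3(BJ)/def2-SVP in the gas phase, in electronic energy, above the reactant at its lowest located minimum. Reactant and product are related by a 6.0 kcal/mol reaction energy at B3LYP-D3(BJ)/def2-SVP in the gas phase, in electronic energy, between the reactant and the product, each at its lowest located minimum.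

The series of single points opens with a level that bears the same functional stem as the geometry's own level and another basis set. Its energies for the step are a barrier of 37.0 kcal/mol at B3LYP/6-31G(d)//B3LYP-D3(BJ)/def2-SVP in the gas phase, in electronic energy, above the reactant at its lowest located minimum and a 3.4 kcal/mol reaction energy at B3LYP/6-31G(d)//B3LYP-D3(BJ)/def2-SVP in the gas phase, in electronic energy, between the reactant and the product, each at its lowest located minimum. With B3LYP-D3(BJ)/def2-SVP as the reference, B3LYP/6-31G(d)//B3LYP-D3(BJ)/def2-SVP gives a barrier, counted from the reactant at its lowest located minimum, that is 3.2 kcal/mol lower, in electronic energy in the gas phase.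

Now the basis set stays that of the geometry's own level, and the functional changes. For the saddle point the calculation yields a barrier of 41.6 kcal/mol at PBE0-D3(BJ)/def2-SVP//B3LYP-D3(BJ)/def2-SVP in the gas phase, in electronic energy, above the reactant at its lowest located minimum. The two minima come with a 2.4 kcal/mol reaction energy at PBE0-D3(BJ)/def2-SVP//B3LYP-D3(BJ)/def2-SVP in the gas phase, in electronic energy, between the reactant and the product, each at its lowest located minimum. With B3LYP-D3(BJ)/def2-SVP as the reference, PBE0-D3(BJ)/def2-SVP//B3LYP-D3(BJ)/def2-SVP gives a barrier, counted from the reactant at its lowest located minimum, that is 1.4 kcal/mol higher, in electronic energy in the gas phase.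

A further functional on that basis set comes next. The step has a barrier of 47.0 kcal/mol at ωB97X-D/def2-SVP//B3LYP-D3(BJ)/def2-SVP in the gas phase, in electronic energy, above the reactant at its lowest located minimum. Its two ends are separated by a 4.5 kcal/mol reaction energy at ωB97X-D/def2-SVP//B3LYP-D3(BJ)/def2-SVP in the gas phase, in electronic energy, between the reactant and the product, each at its lowest located minimum. With B3LYP-D3(BJ)/def2-SVP as the reference, ωB97X-D/def2-SVP//B3LYP-D3(BJ)/def2-SVP gives a barrier, counted from the reactant at its lowest located minimum, that is 6.8 kcal/mol higher, in electronic energy in the gas phase.

What happens when this functional is kept and the basis set is exchanged? The saddle point then stands at a barrier of 39.5 kcal/mol at ωB97X-D/def2-TZVP//B3LYP-D3(BJ)/def2-SVP in the gas phase, in electronic energy, above the reactant at its lowest located minimum. For the two minima the calculation has a -9.8 kcal/mol reaction energy at ωB97X-D/def2-TZVP//B3LYP-D3(BJ)/def2-SVP in the gas phase, in electronic energy, between the reactant and the product, each at its lowest located minimum. With B3LYP-D3(BJ)/def2-SVP as the reference, ωB97X-D/def2-TZVP//B3LYP-D3(BJ)/def2-SVP moves the barrier, counted from the reactant at its lowest located minimum, by no more than 0.7 kcal/mol, in electronic energy in the gas phase: the two values count as about the same.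

The remaining level differs from the geometry's own level in both functional and basis set. It assigns the step a barrier of 46.1 kcal/mol at M06-2X/6-311+G(d,p)//B3LYP-D3(BJ)/def2-SVP in the gas phase, in electronic energy, above the reactant at its lowest located minimum. Reactant and product stand apart by a 4.7 kcal/mol reaction energy at M06-2X/6-311+G(d,p)//B3LYP-D3(BJ)/def2-SVP in the gas phase, in electronic energy, between the reactant and the product, each at its lowest located minimum. With B3LYP-D3(BJ)/def2-SVP as the reference, M06-2X/6-311+G(d,p)//B3LYP-D3(BJ)/def2-SVP gives a barrier, counted from the reactant at its lowest located minimum, that is 5.9 kcal/mol higher, in electronic energy in the gas phase.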